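The step `C[CH:9]([N:2](N)[N:8]=O)[CH3:3]>>C/[CH:9]=[N:2]\N.O=[N:8][CH3:3]` has one bond to make and two to break. C3-N8 forms. C9-C3 breaks. N2-N8 breaks. C9-N2 rises to a double bond. A class means here the same pattern of bonds that form, break or change their order, between the same elements; its members are steps of two public data sets, computed anew.

The reactant `C[CH:9]([CH3:3])[N:2](N)[N:8]=O` is a substituted hydrazine in which one nitrogen, N2, carries three groups: an amino group, a nitroso group attached through N8, and an isopropyl group attached through C9. C9 is the methine carbon of the isopropyl group and bears one hydrogen and two methyl groups. C3 is the carbon of one of these methyl groups; the other methyl group has no label and is attached to C9 on both sides of the reaction. N8 is bonded to N2 and doubly bonded to its oxygen. The four reacting atoms make up an open chain in the reactant, running from C3 through C9 and N2 to N8, so C3 and N8 stand at its two ends. At the saddle point these four atoms form a ring of four atoms. Every bond to hydrogen in the drawn structures stays in place, and no species carries a formal charge. The methyl group of C3 passes from C9 to N8 in the same step, and the one molecule parts into two. The products are the hydrazone `C/[CH:9]=[N:2]\N`, in which C9 now bears its hydrogen, the unlabelled methyl group and a double bond to N2, and nitrosomethane `[CH3:3][N:8]=O`, in which N8 now bears C3 beside its oxygen.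

Gas phase, electronic energies, barriers from the minimum at the reactant end of the path; the geometries come from B3LYP-D3(BJ)/def2-SVP. This step's barrier reads 77.0 kcal/mol at B3LYP/def2-SVP and 76.0 kcal/mol at B3LYP-D3(BJ)/def2-SVP, a move by -1.0 kcal/mol. The 48 steps of its class computed alike show -0.7 kcal/mol in the median for that change, eight of ten between -1.4 kcal/mol and 0.0 kcal/mol: this step lies inside that span. In eight of ten or more of these steps the class's median, added to the barrier at B3LYP/def2-SVP, gave the barrier at B3LYP-D3(BJ)/def2-SVP to within 0.7 kcal/mol: on a next step of the class computed alike allow for that much. On this step itself 77.0 kcal/mol with the median added gives 76.3 kcal/mol, 0.3 kcal/mol from the 76.0 kcal/mol at B3LYP-D3(BJ)/def2-SVP: within that allowance; taken as it is, the barrier at B3LYP/def2-SVP misses that at B3LYP-D3(BJ)/def2-SVP by 1.0 kcal/mol; this step is itself among the 48 steps counted.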